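Start with what sits on the reacting atoms in `Brc1ccc([C:8]#[N+:9][S-:6])cc1.C[C:5]#[C:7]Br>>C[c:5]1[c:8](-c2ccc(Br)cc2)[n:9][s:6][c:7]1Br`. On the left stands a nitrile sulfide: C8 carries the para-bromophenyl group and is triply bonded to N9, and N9 is bonded to S6. N9 bears a formal plus charge and S6 a formal minus charge, so the chain C8, N9, S6 has carbon at one end and a charged sulfur at the other. Its partner is a small alkyne with two different ends: C5 carries a methyl group, C7 carries a bromine, and the two carbons share a triple bond. Neither alkyne carbon bears a hydrogen, and the nitrile sulfide has no hydrogen on its chain either. The second bromine lies on the benzene ring, para to the carbon attached to C8, and it stays there in the product.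

Now read the right-hand side. The product is a ring of five atoms: three carbons, one nitrogen and one sulfur. C8 is now bonded to C5, and S6 is now bonded to C7, so the two ends of the chain have been joined to the two ends of the alkyne. That fixes the orientation as drawn: the carbon with the methyl group lies next to the carbon with the aryl group, and the carbon with the bromine lies next to sulfur. The nitrogen-sulfur bond stays, and no atom leaves: everything in the two reactants is found in the product, both bromines included. The formal charges of N9 and S6 are gone from the product as drawn.

What does it cost to reach the saddle point on the way to this ring? Energies are electronic, at B3LYP-D3(BJ)/def2-SVP; the barrier is counted from the complex of the two partners; each number in a solvent rests on single points at the gas-phase geometries and is set against the gas phase; 0.5 kcal/mol or less counts as about the same. For this ring closure the calculation gives a barrier of 18.4 kcal/mol in the gas phase. Acetonitrile raises the barrier by 0.8 kcal/mol in the conductor-like model and raises it by 0.7 kcal/mol in SMD. Toluene raises the barrier by 0.4 kcal/mol in the conductor-like model and raises it by 0.4 kcal/mol in SMD: both count as about the same as in the gas phase. Between the two solvents in the conductor-like model the barrier differs by 0.4 kcal/mol, which counts as about the same. Charges are IAO charges. The labelled atoms are C8, N9 and S6 of the nitrile sulfide and C5 and C7 of the alkyne: C8-C5 and S6-C7 form, and C8-N9 and C5-C7 lose bond order. The labelled atoms bear about as much charge, whatever its sign, at the transition state as at the reactant end of the path. In every 100 steps computed alike whose labelled atoms bear about as much charge, signs aside, at the transition state, acetonitrile in the conductor-like model lowers the barrier in 46, raises it in 18 and leaves it about the same in 36: this step belongs to the 18 with the higher barrier; in SMD acetonitrile raises this step's barrier.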